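What could the forecaster see, and what could it not see? It had the structures, the bonds that change and the question put to it, and it had no number from any calculation. The step as drawn is `CS[C:9](=[S:3])[O:6][C:2]1(COC(C)=O)CC[CH2:4]1>>CS[C:9]([SH:3])=[O:6].CC(=O)OC[C:2]1=[CH:4]CC1`.

As drawn, from left to right, this step is a Chugaev elimination.

Start with what the drawing alone can tell. C2 is a carbon of a four-membered ring, and it carries the acetoxymethyl group and the oxygen O6. Its ring neighbour C4 carries H4. O6 leads on to C9, which holds the thione sulfur S3 and the methylthio group. H4-S3 forms, while H4-C4 and C2-O6 break. C4-C2 rises to a double bond inside the same four-membered ring. O6-C9 rises to a double bond as well, and C9-S3 drops to a single bond. The drawing gives no lengths and no energies, and those are what a reader has to ask for.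

The forecaster reasoned that loss of O6 should build positive character on the tertiary carbon C2. It reasoned that this should lower the barrier and should let the carbon-oxygen cleavage outrun the hydrogen transfer. The forecaster argued that a double bond emerging inside a four-membered ring should cost energy and should offset part of that gain. The forecaster judged that these two influences would pull in opposite directions, and it guessed a barrier from that balance. For the geometry it expected C2-O6 to be already well stretched and H4-C4 to be only moderately extended. It expected a central transition state.

What has to be known to test all this? Begin with the bond that loses its hydrogen. The optimised structures have H4-C4 measuring 1.09 Å at the reactant end of the path and H4-C4 measuring 1.20 Å at the transition state. The forecast of 1.32 Å for H4-C4 is 0.12 Å longer than the calculated value.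

The bond to the leaving oxygen comes next. Its two structures show C2-O6 measuring 1.45 Å at the reactant end of the path and C2-O6 measuring 2.18 Å at the transition state. The forecast of 2.15 Å for C2-O6 is 0.03 Å shorter than the calculated value and counts as a hit.

Has the hydrogen reached sulfur at that point? The saddle point has H4-S3 measuring 1.87 Å, set against H4-S3 measuring 1.36 Å at the product end of the path.

Lengths need a scale, so how far has each bond changed? Charges are IAO charges and bond orders are Wiberg bond orders in the IAO basis, at B3LYP-D3(BJ)/def2-SVP. The three bonds that form or break show H4-S3 with a bond order of 0.27 at the transition state, H4-C4 with a bond order of 0.64 and C2-O6 with a bond order of 0.22. The remaining three bonds of the cycle show C4-C2 with a bond order of 1.25, O6-C9 with a bond order of 1.53 and C9-S3 with a bond order of 1.30. Measured against the whole change, C2-O6 stands at 74% of its change in bond order, while H4-C4 stands at 32% of its change in bond order. H4-S3 stands at 28% of its change in bond order. The three forming and breaking bonds have made 45% of their change in bond order on average. The calculation assigns a synchronicity of 0.67 at the transition state.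

And the sequence along the path? Along the path H4-C4 and H4-S3 change together, and along the path H4-C4 lags behind C2-O6. Does the path pause anywhere? The path runs in one stage.

What do the atoms of the breaking bond carry? The reactant has 0.22 e on C2 at the reactant end of the path and -0.30 e on O6. The saddle point has 0.23 e on C2 at the transition state and -0.46 e on O6.

Now the look of the transition state as a whole. The blind forecast that the transition state would be central holds: this is a central transition state.

That leaves the energies, and a careful reader asks what they are counted from. Unless something else is named, an energy here is an electronic energy at ωB97X-D/def2-SVP on geometries from B3LYP-D3(BJ)/def2-SVP in the gas phase and a barrier is counted from the minimum at the reactant end of the path. Between the two ends, the calculation has a reaction energy of 10.3 kcal/mol in electronic energy between the minima at the two ends of the path at ωB97X-D/def2-SVP//B3LYP-D3(BJ)/def2-SVP in the gas phase. How high is the climb, and how much does the answer depend on the method? Keeping the structures of the saddle point and of the minima on both sides as B3LYP-D3(BJ)/def2-SVP gave them, the barrier in electronic energy above the minimum at the reactant end of the path in the gas phase is 29.9 kcal/mol at B3LYP-D3(BJ)/def2-SVP, 32.7 kcal/mol at PBE0-D3(BJ)/def2-SVP, 32.5 kcal/mol at PBE0-D3(BJ)/def2-TZVP, 34.3 kcal/mol at ωB97X-D/6-311+G(d,p) and 36.5 kcal/mol at ωB97X-D/def2-SVP. The blind forecast of 34.0 kcal/mol for the barrier in electronic energy above the minimum at the reactant end of the path at ωB97X-D/def2-SVP//B3LYP-D3(BJ)/def2-SVP in the gas phase lies 2.5 kcal/mol under the calculated value.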